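`C[C:5]#[N+:8][S-:9].C[C:1](C)=[CH:6]OC(F)(F)F>>C[C:5]1=[N:8][S:9][C@H:6](OC(F)(F)F)[C:1]1(C)C` and `C[C:5]#[N+:8][S-:9].C[C:1](C)=[CH:6]CC#N>>C[C:5]1=[N:8][S:9][C@H:6](CC#N)[C:1]1(C)C`. The pair shown is made of two reactions of a single class: from left to right as drawn, a 1,3-dipolar cycloaddition of a nitrile sulfide to an alkene each time.

The one change between the two structures: the alkene's C6 bears a trifluoromethoxy group in the trifluoromethoxy member and a cyanomethyl group in the cyanomethyl member. On the left-hand side of each reaction stand two molecules. One is the same nitrile sulfide in both members: C5 carries a methyl group and is triple-bonded to N8, and S9 sits on N8, with a formal plus charge on N8 and a formal minus charge on S9. The other is the alkene: C1 carries two methyl groups and is double-bonded to C6, which holds one hydrogen and the varied group. On the right-hand side of each stands one molecule, built around a five-membered ring. Its ring atoms, in order, are C5, N8, S9, C6 and C1. In both members two bonds form: C5-C1 and S9-C6. C1-C6 drops to a single bond, and C5-N8, triple on the left-hand side, is drawn double on the right-hand side. The formal charges are gone. The varied group sits directly on C6, an atom whose bonds change, on both sides of the reaction. On the right-hand side, that atom is the ring carbon bonded to S9 and C1. In the trifluoromethoxy member the group is joined to C6 through its oxygen, in the cyanomethyl member through its methylene carbon.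

The reaction energies compared are electronic ones, for the gas phase; reaction energies are ranked with their signs, the more negative being the lower, and not ranked at 1.0 kcal/mol or less apart; the structures of reactants and products were optimised once, at B3LYP-D3(BJ)/def2-SVP, and both levels use them; one definition serves both members: right-hand side less left-hand side, taken between the separate, relaxed molecules of the two sides. The trifluoromethoxy member's reaction energy at B3LYP-D3(BJ)/def2-SVP amounts to -40.4 kcal/mol, the cyanomethyl member's to -41.7 kcal/mol; the difference comes to 1.3 kcal/mol, and the lower value belongs to the cyanomethyl member. At B3LYP-D3(BJ)/def2-TZVP the trifluoromethoxy member shows a reaction energy of -37.5 kcal/mol, the cyanomethyl member one of -37.8 kcal/mol; neither is named as the lower, since 0.3 kcal/mol is too close to call. Subtracting the trifluoromethoxy member's reaction energy from the cyanomethyl member's gives the energy of a formal exchange: the cyanomethyl member's reaction forwards, the trifluoromethoxy member's backwards. On going from B3LYP-D3(BJ)/def2-SVP to B3LYP-D3(BJ)/def2-TZVP the reaction energy of the trifluoromethoxy member shifts by +2.9 kcal/mol, the one of the cyanomethyl member by +3.9 kcal/mol; the difference was -1.3 kcal/mol and becomes -0.3 kcal/mol: a change of 1.0 kcal/mol. For this class the count runs over 1,131 pairs, which draw on 621 reactions: signs aside, the median is 3.6 kcal/mol for a reaction energy's shift and 0.5 kcal/mol for a difference's change, and 1.1 kcal/mol bounds the change in eight pairs out of ten; ranking is possible at B3LYP-D3(BJ)/def2-SVP for 879 pairs: at B3LYP-D3(BJ)/def2-TZVP the ranking comes out the same in 820, opposite in none, too close to call in 59; that count includes this pair. For one more pair from the class, the difference at B3LYP-D3(BJ)/def2-SVP is kept as the estimate at B3LYP-D3(BJ)/def2-TZVP, with 1.1 kcal/mol either way covering eight cases out of ten; the lower member stays the lower in 820 of 879 pairs that can be ranked; single reaction energies are shifted at least twice as much, 3.6 kcal/mol against 0.5 kcal/mol in the median; agreement between the two settings is counted; the accuracy of either level is a separate matter. Held against that rule, this pair's difference changes by 1.0 kcal/mol, within the rule's 1.1 kcal/mol; at B3LYP-D3(BJ)/def2-SVP the lower reaction energy belongs to the cyanomethyl member; at B3LYP-D3(BJ)/def2-TZVP the call is too close.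

How often such an estimate holds was counted on some computed cases of the class; for further cases it may hold less often.

With the geometries unchanged, a better level, ωB97M-V/def2-TZVP, gives reaction energies of -49.0 kcal/mol for the trifluoromethoxy member and -49.2 kcal/mol for the cyanomethyl member.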